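Note to self, start with what is drawn. `CC(C)O/C=[C:4]1\[CH2:1][C:5](=O)[O:6]1` has a four-membered ring. C5 bears the carbonyl oxygen and is bonded to the ring oxygen O6. C1 is a methylene group between C5 and C4. C4 carries O6 and an exocyclic double bond to a carbon that holds the isopropoxy group.

The reaction as drawn: `CC(C)O/C=[C:4]1\[CH2:1][C:5](=O)[O:6]1>>CC(C)OC=[C:4]=[O:6].O=[C:5]=[CH2:1]`.

As drawn, from left to right, this step is a [2+2] cycloreversion of a 4-alkylidene beta-lactone to two ketenes.

Two bonds break, C1-C4 and C5-O6. C1-C5 and O6-C4 each rise to a double bond. C4 and O6 leave in `CC(C)OC=C=O`, C1 and C5 leave in `C=C=O`, and no hydrogen moves.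

How costly should this be from the structures alone? The forecaster reasoned that opening the four-membered ring should help the forward direction. It argued that two sigma bonds are traded for two pi bonds and that ketenes are high-energy species. Dimerisation of ketenes to this sort of ring should be strongly favoured, so the cycloreversion should be clearly uphill. The forecaster assumed that the alkoxy group would leave the balance roughly unchanged. It pictured a highly twisted transition state. It reasoned that the forward barrier should equal the reaction energy plus the barrier of the reverse dimerisation.

Time for the calculation. Energies are given in electronic energy at ωB97M-V/def2-TZVP//B3LYP-D3(BJ)/def2-SVP in the gas phase, unless something else is named, and a barrier is counted from the reactant at its lowest located minimum. The saddle point sits at a 52.2 kcal/mol barrier in electronic energy above the reactant at its lowest located minimum at ωB97M-V/def2-TZVP//B3LYP-D3(BJ)/def2-SVP in the gas phase. On the height of the climb, the blind forecast of 50.0 kcal/mol for the barrier in electronic energy above the reactant at its lowest located minimum at ωB97M-V/def2-TZVP//B3LYP-D3(BJ)/def2-SVP in the gas phase lies 2.2 kcal/mol under the calculated value.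

Next, the same geometries at other levels. Keeping the structures of the saddle point and of the minima on both sides as B3LYP-D3(BJ)/def2-SVP gave them, the barrier in electronic energy above the reactant at its lowest located minimum in the gas phase is 49.3 kcal/mol at B3LYP-D3(BJ)/def2-SVP, 50.6 kcal/mol at M06-2X/6-311+G(d,p), 52.3 kcal/mol at ωB97X-D/def2-TZVP and 52.2 kcal/mol at ωB97M-V/def2-TZVP. One shift to keep: going from B3LYP-D3(BJ)/def2-SVP to M06-2X/6-311+G(d,p)//B3LYP-D3(BJ)/def2-SVP, in electronic energy in the gas phase, raises the barrier, counted from the reactant at its lowest located minimum, by 1.3 kcal/mol. Another one: going from B3LYP-D3(BJ)/def2-SVP to ωB97X-D/def2-TZVP//B3LYP-D3(BJ)/def2-SVP, in electronic energy in the gas phase, raises the barrier, counted from the reactant at its lowest located minimum, by 3.0 kcal/mol.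

Now where the step leads. The step comes to a 30.8 kcal/mol reaction energy in electronic energy between the minima at the two ends of the path at B3LYP-D3(BJ)/def2-SVP in the gas phase. The path has a 32.3 kcal/mol reaction energy in electronic energy between the minima at the two ends of the path at ωB97M-V/def2-TZVP//B3LYP-D3(BJ)/def2-SVP in the gas phase. The two sides show a 36.3 kcal/mol reaction energy in electronic energy between the separate, relaxed molecules of the two sides at ωB97M-V/def2-TZVP//B3LYP-D3(BJ)/def2-SVP in the gas phase. The blind forecast of 23.0 kcal/mol for the reaction energy in electronic energy between the separate, relaxed molecules of the two sides at ωB97M-V/def2-TZVP//B3LYP-D3(BJ)/def2-SVP in the gas phase lies 13.3 kcal/mol under the calculated value.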